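Which bonds are made and broken in `C[C:5]#[N+:6][CH2-:2].C[C:3](C1CC1)=[CH2:4]>>C[C:5]1=[N:6][CH2:2][CH2:4][C@:3]1(C)C1CC1`, and what barrier does this step have?

As drawn, from left to right, this step is a 1,3-dipolar cycloaddition of a nitrile ylide to an alkene.

Two bonds have to be made, C5-C3 and C2-C4, and no bond breaks outright. C3-C4 drops to a single bond, and the carbon-nitrogen triple bond of the ylide is drawn as a double bond in the product. The ylide is a chain of three atoms: C5 carries a methyl group and is triple-bonded to N6, which bears the formal positive charge, and N6 is joined to C2, a methylene carbon with the formal negative charge. In the alkene, C3 carries a methyl group and a cyclopropyl ring, and C4 is a terminal methylene carbon. The product has a new five-membered ring made up of C5, N6, C2, C4 and C3, and it carries no formal charges; C3 is now a quaternary stereocentre bearing its methyl group and cyclopropyl ring, and C5 is an imine carbon.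

In this class two molecules meet at the saddle point; level, geometries and harmonic frequencies: B3LYP-D3(BJ)/def2-SVP, gas phase; both barriers count from the separated molecules. A barrier with zero-point energy is the electronic barrier plus the change in the energy that vibrations retain at absolute zero. The electronic barrier of this step, 5.3 kcal/mol, becomes 6.2 kcal/mol with zero-point energy: the correction amounts to +0.9 kcal/mol. In the 111 steps counted for this class the median correction is +1.3 kcal/mol, four in five from +0.9 kcal/mol to +1.6 kcal/mol; this step's correction lies at the lower end of that range. To estimate a further step of this class, add 1.3 kcal/mol to its electronic barrier and expect to be within 0.4 kcal/mol, as for at least four in five counted steps. Tried on this step: 5.3 kcal/mol and 1.3 kcal/mol add up to 6.6 kcal/mol; the calculation gives 6.2 kcal/mol: 0.4 kcal/mol off, inside the margin.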